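`O=[c:2]1[o:7][n:4][c:5]([CH:9]2CC2)[o:6]1`

Four bonds have to change outright: C9-N4 forms, and C9-C5, N4-O7 and C2-O6 break. C5-O6 rises to a double bond, and O7-C2 rises to a double bond as well. What does the drawing of the reactant tell us? `O=[c:2]1[o:7][n:4][c:5]([CH:9]2CC2)[o:6]1` is a five-membered ring of C2, O7, N4, C5 and O6, with a carbonyl oxygen on C2 and a three-membered carbon ring joined to C5 through C9. On the far side of the step that carbon ring stands on N4 in `O=C=NC1CC1`, and C2 leaves with O7 and its carbonyl oxygen as `O=C=O`.

A careful reader wants to know where the structures come from. The saddle point and the minima on both sides were optimised at B3LYP-D3(BJ)/def2-SVP in gas phase, and every other level here is a single point on those structures. That leaves several things to establish. How high is the barrier at the geometry's own level? What does each other level give for the same saddle point? What energy does the whole step carry at each level? And how far, and in which direction, does each barrier stand from the geometry's own?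

Unless something else is named, an energy here is an electronic energy at B3LYP-D3(BJ)/def2-SVP in the gas phase, and a barrier is counted from the reactant at its lowest located minimum. What does it cost to reach the saddle point? The calculation gives a barrier of 42.0 kcal/mol in electronic energy above the reactant at its lowest located minimum at B3LYP-D3(BJ)/def2-SVP in the gas phase. What does a second level make of the same structures? Its single point brings a barrier of 52.4 kcal/mol in electronic energy above the reactant at its lowest located minimum at M06-2X/6-31G(d)//B3LYP-D3(BJ)/def2-SVP in the gas phase. A third level has to be heard as well, and next comes a barrier of 48.9 kcal/mol in electronic energy above the reactant at its lowest located minimum at ωB97X-D/def2-SVP//B3LYP-D3(BJ)/def2-SVP in the gas phase. The fourth level keeps that name and changes the basis set, and there the barrier comes out as a barrier of 46.0 kcal/mol in electronic energy above the reactant at its lowest located minimum at ωB97X-D/def2-TZVP//B3LYP-D3(BJ)/def2-SVP in the gas phase.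

Now the reaction energies, in the same order of levels. The geometry's own level assigns the step a -37.2 kcal/mol reaction energy in electronic energy between the separate, relaxed molecules of the two sides at B3LYP-D3(BJ)/def2-SVP in the gas phase. The second level assigns it a -28.0 kcal/mol reaction energy in electronic energy between the separate, relaxed molecules of the two sides at M06-2X/6-31G(d)//B3LYP-D3(BJ)/def2-SVP in the gas phase. From the third comes a -35.9 kcal/mol reaction energy in electronic energy between the separate, relaxed molecules of the two sides at ωB97X-D/def2-SVP//B3LYP-D3(BJ)/def2-SVP in the gas phase. The fourth brings a -38.4 kcal/mol reaction energy in electronic energy between the separate, relaxed molecules of the two sides at ωB97X-D/def2-TZVP//B3LYP-D3(BJ)/def2-SVP in the gas phase.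

One question remains open: what separates each barrier from the one at the geometry's own level? Take the second level again: going from B3LYP-D3(BJ)/def2-SVP to M06-2X/6-31G(d)//B3LYP-D3(BJ)/def2-SVP, in electronic energy in the gas phase, raises the barrier, counted from the reactant at its lowest located minimum, by 10.4 kcal/mol. Then come the two levels that share a name, one basis set after the other. For the third level, going from B3LYP-D3(BJ)/def2-SVP to ωB97X-D/def2-SVP//B3LYP-D3(BJ)/def2-SVP, in electronic energy in the gas phase, raises the barrier, counted from the reactant at its lowest located minimum, by 7.0 kcal/mol. For the fourth, going from B3LYP-D3(BJ)/def2-SVP to ωB97X-D/def2-TZVP//B3LYP-D3(BJ)/def2-SVP, in electronic energy in the gas phase, raises the barrier, counted from the reactant at its lowest located minimum, by 4.0 kcal/mol.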